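The forecaster could see the drawn structures, the list of bonds that change, and the boat shape of the six-membered ring at the transition state; it could see no energy, no length and no bond order. The reactant `CC(C)(C)[C@@H:7]([CH:3]=[CH2:1])[O:2][C:4](C)=[CH2:5]` is an ether in which O2 joins two unsaturated fragments. On one side stands C4, which bears a methyl group and a double bond to the methylene carbon C5. On the other side stands C7, which bears a tert-butyl group and the vinyl unit made of C3 and C1. In the product `CC(C)(C)/[CH:7]=[CH:3]/[CH2:1][CH2:5][C:4](C)=[O:2]` the two ends of this chain are joined. C5-C1 forms and O2-C7 breaks. C4-O2 rises to a double bond, and C5-C4 drops to a single bond. C7-C3 rises to a double bond, and C3-C1 drops to a single bond. The ether oxygen thus ends as the oxygen of a ketone, and the terminal alkene ends as an internal trans alkene next to the tert-butyl group.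

From these structures the forecaster reasoned toward a barrier in three steps. It thought that the methyl group on C4 would stabilise partial positive character at the carbon of the coming carbonyl group and would take something off the barrier. It reasoned that the tert-butyl group on C7 would stabilise cationic character where the carbon-oxygen bond breaks, but that in the boat this group would stand eclipsed with the other part of the ring. The forecaster assumed that a boat should lie above the corresponding chair, and it placed its guess for the barrier above what it expected for a chair. For the geometry, the forecaster pictured the breaking of the carbon-oxygen bond as running ahead of the making of the carbon-carbon bond. It expected the forming bond to be the longer of the two, and it thought that a boat would stretch that bond further than a chair would. Over the whole change in bonding, the forecaster judged that the transition state should sit midway between reactant and product.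

The geometry comes first. The ether bond starts with O2-C7 measuring 1.43 Å at the reactant end of the path, and the optimised saddle point has O2-C7 measuring 1.99 Å at the transition state. The forecast of 2.00 Å for O2-C7 was 0.01 Å too long, which counts as a hit. The carbon-carbon contact at the same point shows C5-C1 measuring 2.46 Å, on its way to C5-C1 measuring 1.55 Å at the product end of the path. For this distance, the blind forecast of 2.30 Å for C5-C1 at the transition state was 0.16 Å too short.

The height of the saddle point is the next question. Here energies are given in electronic energy at PBE0-D3(BJ)/def2-SVP//B3LYP-D3(BJ)/def2-SVP in the gas phase, unless something else is named, and a barrier is counted from the minimum at the reactant end of the path. Two other functionals on the same geometries frame the value: one gives a barrier in electronic energy above the minimum at the reactant end of the path at B3LYP-D3(BJ)/def2-SVP in the gas phase that comes to 27.5 kcal/mol. The other gives a barrier in electronic energy above the minimum at the reactant end of the path at M06-2X/6-311+G(d,p)//B3LYP-D3(BJ)/def2-SVP in the gas phase that comes to 34.2 kcal/mol. Between them the calculation places a barrier in electronic energy above the minimum at the reactant end of the path at PBE0-D3(BJ)/def2-SVP//B3LYP-D3(BJ)/def2-SVP in the gas phase that comes to 30.9 kcal/mol. As to the energy, the blind forecast of 32.0 kcal/mol for the barrier in electronic energy above the minimum at the reactant end of the path at PBE0-D3(BJ)/def2-SVP//B3LYP-D3(BJ)/def2-SVP in the gas phase was 1.1 kcal/mol too high, which counts as a hit. Beyond the saddle point the product minimum is reached with a -18.4 kcal/mol reaction energy in electronic energy between the minima at the two ends of the path at PBE0-D3(BJ)/def2-SVP//B3LYP-D3(BJ)/def2-SVP in the gas phase.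

What remains is where along the change in bonding the saddle point lies. For this, the bond orders are of Wiberg's kind, in the IAO basis and the charges are IAO charges, at B3LYP-D3(BJ)/def2-SVP. The two sigma bonds show an O2-C7 bond order of 0.38 at the transition state and a C5-C1 bond order of 0.27. Counted as progress, O2-C7 has made 59% of its change in bond order, whereas C5-C1 has made 28% of its change in bond order. In the mean, on average the two forming and breaking bonds stand at 43% of their change in bond order. The blind forecast that the transition state would be central holds: this is a central transition state. This step's numbers are for its boat transition state.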